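`CCC[N:2]1[CH2:4][CH2:5][C:6]1=O`

Study notes, one step. Groups at the reacting atoms as drawn: a propyl group on N2, a carbonyl oxygen on C6, and hydrogens alone on the methylene carbons C4 and C5. The reaction as drawn: `CCC[N:2]1[CH2:4][CH2:5][C:6]1=O>>CCC[N:2]=[C:6]=O.[CH2:4]=[CH2:5]`. As drawn, from left to right, this step is a [2+2] cycloreversion of a beta-lactam to an alkene and an isocyanate. The reactant `CCC[N:2]1[CH2:4][CH2:5][C:6]1=O` is one molecule built around a four-membered ring. The product side holds two molecules: the isocyanate `CCC[N:2]=[C:6]=O`, which takes N2 and C6 with their groups, and ethene `[CH2:4]=[CH2:5]`, which takes C4 and C5. Two bonds break, C5-C6 and C4-N2, and the ring opens into those two pieces. The product side has no connection between atoms that were apart in the reactant: what is new there is bond order between ring neighbours. C5-C4 rises to a double bond, and this is the double bond of ethene. N2-C6 rises to a double bond, and this is the nitrogen side of the isocyanate. For both reaction energies the reactant side's energy is taken off the product side's: a difference between the separate, relaxed molecules of the two sides; the geometries, the harmonic frequencies and the energies all come from one level, B3LYP-D3(BJ)/def2-SVP in the gas phase; throughout this class one molecule becomes two; 298.15 K, every species an ideal gas at 1 atm. In electronic energy the reaction energy is 19.1 kcal/mol, in free energy 3.3 kcal/mol: this step's correction comes to -15.8 kcal/mol. By itself the entropy term is -12.9 kcal/mol: each of the two products has translation and rotation of its own, where the one reactant had a single share; zero-point energy and thermal enthalpy make up the other -2.9 kcal/mol of the correction. Class aside, over 8,144 computed steps in which one molecule becomes two, none larger than 24 non-hydrogen atoms, the middle one of the corrections is -15.1 kcal/mol; four in five stay between -17.1 kcal/mol and -13.3 kcal/mol; without a class to go by, the estimate is the electronic reaction energy less 15.1 kcal/mol, give or take 2.0 kcal/mol. The margin is too narrow for some kinds of splitting, though, which take off about 18 kcal/mol. The 46 steps counted for this class have their median correction at -16.8 kcal/mol, and four in five of the corrections lie between -17.9 kcal/mol and -16.2 kcal/mol; this step lies over that range. The reaction energy in free energy of a further step of this class is estimated by its electronic reaction energy less 16.8 kcal/mol, the margin being 1.1 kcal/mol (how far that range reaches from its median); such a margin covers the correction alone and says nothing of how accurate either reaction energy is. On this step the coarser rule gives 4.0 kcal/mol against 3.3 kcal/mol computed: 0.7 kcal/mol apart, inside the coarser rule's margin of 2.0 kcal/mol. The class's rule on this step: 19.1 kcal/mol less 16.8 kcal/mol gives 2.3 kcal/mol, 1.0 kcal/mol from the computed 3.3 kcal/mol, inside the class's margin of 1.1 kcal/mol; here the coarser rule comes nearer; a step beyond the end of the class's range that lies nearer the median can still lie inside the class's margin, which is that range's longer side.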